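`C[C:1]1=[C:4](c2ccc(C#N)cc2)[CH2:9][CH:5]=[CH:6][CH2:10]1`

A methyl group sits on C1 and a cyanophenyl group on C4, and C1 and C4 are the two ends of one ring double bond. C1 is bonded to the methylene carbon C10, and C4 is bonded to the methylene carbon C9. The second ring double bond lies between C5 and C6 and carries only hydrogens. Neither substituent stands on C9 or C10, the two carbons that give up a hydrogen. As drawn, the reaction is `C[C:1]1=[C:4](c2ccc(C#N)cc2)[CH2:9][CH:5]=[CH:6][CH2:10]1>>C[c:1]1[c:4](-c2ccc(C#N)cc2)[cH:9][cH:5][cH:6][cH:10]1.[H][H]`. The step drawn here, read from left to right, is a loss of dihydrogen from a cyclohexa-1,4-diene to an arene. The drawing fixes what must change: H9-H10 forms, C9-H9 breaks and C10-H10 breaks.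

From these structures the forecaster reasoned that H9 and H10 would have to come close enough to bond while C9-H9 and C10-H10 were stretched. It reasoned that the gain from the new arene would come only after that stretching. The forecaster judged that the two substituents would leave the barrier close to that of the unsubstituted parent, since both stood on double-bond carbons. For the overall balance, the forecaster expected the gain from the arene to be offset by the exchange of C9-H9 and C10-H10 for H9-H10. The forecaster expected a net release of electronic energy.

What does the saddle point cost? Unless something else is named, an energy here is an electronic energy at ωB97M-V/def2-TZVP on geometries from B3LYP-D3(BJ)/def2-SVP in the gas phase, and a barrier is counted from the reactant at its lowest located minimum. For this step the calculation arrives at a barrier of 49.7 kcal/mol in electronic energy above the reactant at its lowest located minimum at ωB97M-V/def2-TZVP//B3LYP-D3(BJ)/def2-SVP in the gas phase. The blind forecast of 48.0 kcal/mol for the barrier in electronic energy above the reactant at its lowest located minimum at ωB97M-V/def2-TZVP//B3LYP-D3(BJ)/def2-SVP in the gas phase came out 1.7 kcal/mol too low, which counts as a hit.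

That figure is the bare electronic one, and other kinds of energy can be quoted for the same saddle point. Zero-point energy is the first correction, with a barrier of 45.3 kcal/mol in electronic energy with zero-point energy above the reactant at its lowest located minimum at ωB97M-V/def2-TZVP//B3LYP-D3(BJ)/def2-SVP in the gas phase. The next kind of energy brings a barrier of 44.8 kcal/mol in enthalpy above the reactant at its lowest located minimum at ωB97M-V/def2-TZVP//B3LYP-D3(BJ)/def2-SVP in the gas phase. The free energy of activation is the difference in free energy between the saddle point and the reactant minimum, the quantity that fixes the rate of the step. A harmonic treatment of the vibrations yields a barrier of 46.2 kcal/mol in free energy (harmonic, 1 atm) above the reactant at its lowest located minimum at ωB97M-V/def2-TZVP//B3LYP-D3(BJ)/def2-SVP in the gas phase. Replacing the treatment of the low modes yields a barrier of 45.9 kcal/mol in free energy (low modes after Grimme, 1 atm) above the reactant at its lowest located minimum at ωB97M-V/def2-TZVP//B3LYP-D3(BJ)/def2-SVP in the gas phase. The standard state comes next: the harmonic treatment has a barrier of 46.2 kcal/mol in free energy (harmonic, 1 M) above the reactant at its lowest located minimum at ωB97M-V/def2-TZVP//B3LYP-D3(BJ)/def2-SVP in the gas phase, and the other treatment has a barrier of 45.9 kcal/mol in free energy (low modes after Grimme, 1 M) above the reactant at its lowest located minimum at ωB97M-V/def2-TZVP//B3LYP-D3(BJ)/def2-SVP in the gas phase.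

The functional and basis set can also be exchanged on unchanged geometries. With the saddle point and the minima on both sides kept as optimised at B3LYP-D3(BJ)/def2-SVP, the barrier in electronic energy above the reactant at its lowest located minimum in the gas phase comes to 45.6 kcal/mol at B3LYP-D3(BJ)/def2-SVP, 50.4 kcal/mol at B3LYP/6-31G(d), 51.4 kcal/mol at ωB97X-D/6-311+G(d,p) and 49.7 kcal/mol at ωB97M-V/def2-TZVP. Set against the geometry's own level, one of these comparisons reads as follows in the calculation: in electronic energy in the gas phase, the change from B3LYP-D3(BJ)/def2-SVP to B3LYP/6-31G(d)//B3LYP-D3(BJ)/def2-SVP raises the barrier, counted from the reactant at its lowest located minimum, by 4.9 kcal/mol. For the range-separated functional, in electronic energy in the gas phase, the change from B3LYP-D3(BJ)/def2-SVP to ωB97X-D/6-311+G(d,p)//B3LYP-D3(BJ)/def2-SVP raises the barrier, counted from the reactant at its lowest located minimum, by 5.8 kcal/mol.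

The step ends at the arene and dihydrogen. The path has a 0.5 kcal/mol reaction energy in electronic energy between the minima at the two ends of the path at ωB97M-V/def2-TZVP//B3LYP-D3(BJ)/def2-SVP in the gas phase. The geometry's own level has a -2.4 kcal/mol reaction energy in electronic energy between the minima at the two ends of the path at B3LYP-D3(BJ)/def2-SVP in the gas phase. The separated products come with a 1.8 kcal/mol reaction energy in electronic energy between the separate, relaxed molecules of the two sides at ωB97M-V/def2-TZVP//B3LYP-D3(BJ)/def2-SVP in the gas phase. The blind forecast of -3.0 kcal/mol for the reaction energy in electronic energy between the separate, relaxed molecules of the two sides at ωB97M-V/def2-TZVP//B3LYP-D3(BJ)/def2-SVP in the gas phase came out 4.8 kcal/mol too low.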